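Student: Which atoms change partners in this step, and what does each side look like?

Tutor: Look at what sits on the reacting atoms in `CC(=O)[N:8]=[S@:1](c1ccccc1)[CH2:3][CH:2]=[CH2:5]>>CC(=O)[N:8]([CH2:5][CH:2]=[CH2:3])[S:1]c1ccccc1`. On the left, S1 bears a phenyl ring and the allyl chain, which it holds through C3, and N8, joined to S1 by a double bond, bears an acetyl group through its carbonyl carbon.

The step drawn here, read from left to right, is a [2,3] rearrangement of an allyl sulfilimine to an N-allyl sulfenamide.

The chain on the left runs from S1 through the methylene carbon C3 to the methine carbon C2 and ends in the terminal methylene carbon C5, with the double bond between C2 and C5. S1 has three neighbours there, and its configuration is drawn as a defined one. On the right stands a neutral isomer, the sulfenamide: N8 carries three groups, namely the acetyl group, the allyl chain and the sulfur, and S1 has two neighbours, N8 and the phenyl ring. The new bond is C5-N8. C3-S1 breaks, and C3 becomes the terminal methylene carbon of the product. C2-C3 rises to a double bond, and C5-C2 drops to a single bond. The sulfur-nitrogen link, drawn double on the left, is drawn single on the right.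

A reaction energy is the difference between the reactant and the product, each at its lowest located minimum; the geometries come from B3LYP-D3(BJ)/def2-SVP and stay the same at both levels; electronic energies in the gas phase are used throughout. At B3LYP-D3(BJ)/def2-SVP this step's reaction energy is -29.4 kcal/mol; at B3LYP-D3(BJ)/def2-TZVP it is -21.4 kcal/mol: a shift of +8.0 kcal/mol. Over 70 counted steps of this class, the shift has a median of +8.7 kcal/mol, eight of ten from +7.9 kcal/mol to +9.6 kcal/mol; among those counted, this step lies inside that span. Given a further step of the class, the reaction energy at B3LYP-D3(BJ)/def2-TZVP is estimated as the one at B3LYP-D3(BJ)/def2-SVP plus 8.7 kcal/mol, give or take 0.9 kcal/mol (how far that span reaches from its median); the margin tells how well the one level can stand in for the other in this class, not how accurate either is. This step by the rule: -29.4 kcal/mol plus 8.7 kcal/mol comes to -20.7 kcal/mol; at B3LYP-D3(BJ)/def2-TZVP the calculation gives -21.4 kcal/mol, a gap of 0.7 kcal/mol, inside the margin; taken over unchanged, the value at B3LYP-D3(BJ)/def2-SVP would lie 8.0 kcal/mol from the one at B3LYP-D3(BJ)/def2-TZVP.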